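Two groups stand out in the reactant as drawn, an amidine group at one end of an open chain and a ketone group near the other: `[H]/N=[C:5](/[NH2:1])[CH2:3]C[C:2](C)=[O:7]>>C[C:2]1([OH:7])C[CH2:3]1.N=[C:5]=[NH:1]`. This step is classed by the bonds that change in it: a carbon-carbon bond forms, a hydrogen-oxygen bond forms, a carbon-carbon bond breaks, a hydrogen-nitrogen bond breaks, a carbon-nitrogen single bond becomes a double bond and a carbon-oxygen double bond becomes a single bond; the other members are steps that start from one molecule, taken from a public data set and computed anew, that share this pattern. Of a structure only the changing bonds, and which of them have an atom in common, decide on membership; 10 non-hydrogen atoms is the largest member's size. In the reactant, C5 is the amidine carbon: it bears the imine nitrogen with its hydrogen, the amino nitrogen N1, which carries H1, and the methylene carbon C3. C3 is joined through one further methylene group to the carbonyl carbon C2, and C2 bears a methyl group and the carbonyl oxygen O7. No atom carries a formal charge as drawn. C3-C5 breaks, which parts the amidine carbon from the chain, and C3-C2 forms, so a ring closes on the remaining carbons. N1-H1 breaks and O7-H1 forms in the same step. C2-O7 drops to a single bond, and C5-N1 rises to a double bond. At the saddle point the reacting atoms C5, C3, C2, O7, H1 and N1 form a ring of six atoms. One product, `C[C:2]1([OH:7])C[CH2:3]1`, holds a new three-membered carbon ring, and its C2 now bears a hydroxyl group beside the methyl group. The other, `N=[C:5]=[NH:1]`, is carbodiimide, in which C5 bears two double bonds to nitrogen. Both barriers count from the minimum at the reactant end of the path, at B3LYP-D3(BJ)/def2-SVP, with geometries and harmonic frequencies of that level, as an ideal gas at 298.15 K and 1 atm; in this class one molecule passes through the saddle point. Zero-point energy, thermal enthalpy and entropy all change on the way up; the first two changes, and minus the temperature times the third, make the electronic barrier a free energy of activation. A correction of -3.1 kcal/mol leads from this step's barrier of 86.1 kcal/mol in electronic energy to 83.0 kcal/mol in free energy. In the 53 steps counted for this class the median correction is -2.5 kcal/mol, four in five from -3.8 kcal/mol to -1.2 kcal/mol; this step's correction lies inside that range. With only the electronic barrier of a further step in hand: take off 2.5 kcal/mol, keep 1.3 kcal/mol as margin; at least four of five counted steps lay inside. 86.1 kcal/mol less 2.5 kcal/mol leaves 83.6 kcal/mol; computed: 83.0 kcal/mol; the gap, 0.6 kcal/mol, lies inside the margin.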